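The forecaster thought of one open chain closing on itself into two new rings. The step as drawn is `C1CC1/[C:6](=[CH:8]\COC[CH:5]=[CH2:4])[CH:1]=[CH2:3]>>C1CC1[C:6]1=[CH:1][CH2:3][CH2:4][C@H:5]2COC[C@@H:8]21`.

The step drawn here, read from left to right, is an intramolecular Diels-Alder reaction.

Read the left side first. C3, C1, C6 and C8 make a chain of four carbons, with a double bond between C3 and C1 and another between C6 and C8. A cyclopropyl group stands on C6, the inner carbon of that chain. From C8 runs a link of three atoms: a methylene, the ether oxygen and a second methylene. That link ends at C5, which carries the terminal alkene C5-C4. Two bonds form, C8-C5 and C3-C4. C1-C3, C8-C6 and C5-C4 each drop to a single bond, and C6-C1 rises to a double bond. The product has a six-membered carbocycle fused to a five-membered ring that contains the oxygen. The ring fusion on this path is trans at the saddle point.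

The forecaster judged both partners to be unactivated. It reasoned that the barrier should be that of a plain thermal reaction between such partners. The forecaster argued that the tether should ease the climb somewhat by keeping the two reacting ends close. It also thought that forcing so short a link into a trans arrangement should add to the cost. The forecaster concluded that one firm figure could be named from these two opposing effects.

The forecaster expected the two new bonds to differ at the saddle point. It reasoned that C8-C5 should run ahead because the link keeps those two carbons close, while C3-C4 between the free ends should trail. It thought that partial bonding at C8 would spread allylic character over C3, C1 and C6, and that the cyclopropyl group on C6 should support that character. The forecaster therefore expected a shorter C8-C5 and a longer C3-C4. Both bonds should still be beyond bonding distance, with the carbon frame already starting to pucker. The forecaster judged from this that the transition state would stand midway between reactant and product.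

Now to the calculation, where the level is ωB97M-V/def2-TZVP//B3LYP-D3(BJ)/def2-SVP in the gas phase, the energies are given in electronic energy and a barrier is counted from the reactant at its lowest located minimum, unless something else is named.

For this ring closure the calculation gives a barrier of 25.9 kcal/mol above the reactant at its lowest located minimum, in electronic energy at ωB97M-V/def2-TZVP//B3LYP-D3(BJ)/def2-SVP in the gas phase. The blind forecast of 27.0 kcal/mol for the barrier in electronic energy above the reactant at its lowest located minimum at ωB97M-V/def2-TZVP//B3LYP-D3(BJ)/def2-SVP in the gas phase proved 1.1 kcal/mol too high, which counts as a hit. The whole step carries a reaction energy of -39.2 kcal/mol between the reactant and the product, each at its lowest located minimum, in electronic energy at ωB97M-V/def2-TZVP//B3LYP-D3(BJ)/def2-SVP in the gas phase.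

The saddle point itself has a single imaginary frequency of 461i cm-1. Of the stretching of the two forming bonds in the imaginary mode, C8-C5 makes up 42%. The path has a single stage, and along the path C3-C4 and C8-C5 change together.

Next, the geometry of the saddle point. The bond on the tethered side comes out with a C8-C5 distance of 2.19 Å at the transition state. The forecast of 2.12 Å for C8-C5 proved 0.07 Å too short, which counts as a hit. The bond between the two free ends comes out with a C3-C4 distance of 2.32 Å. The forecast of 2.40 Å for C3-C4 proved 0.08 Å too long, which counts as a hit. For scale, the finished ring has a C8-C5 distance of 1.53 Å at the product end of the path and a C3-C4 distance of 1.54 Å.

Distances tell a chemist part of the story, and electron counts give the rest. Here by bond order is meant the Wiberg bond order in the IAO basis, by charge the IAO charge, at B3LYP-D3(BJ)/def2-SVP. At the tethered carbon of the chain, the calculation sets a charge of -0.17 e on C8 at the reactant end of the path beside a charge of -0.13 e on C8 at the transition state. Its partner on the alkene side shows a charge of -0.13 e on C5 at the reactant end of the path beside a charge of -0.14 e on C5 at the transition state.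

The two new bonds stand at a C8-C5 bond order of 0.34 and a C3-C4 bond order of 0.34. In the old framework the saddle point has a C6-C1 bond order of 1.32, a C8-C6 bond order of 1.44 and a C1-C3 bond order of 1.55. The alkene partner has a C5-C4 bond order of 1.53. On average the two forming bonds stand at 34% of their change in bond order.

As to where the saddle point lies along the path, the blind forecast that the transition state would be central does not hold: the transition state is early.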